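`O=C[C@H:8]1[CH2:2][C:1](=O)[O:3]1>>O=C[CH:8]=[CH2:2].O=[C:1]=[O:3]`

`CCC[C@H:8]1[CH2:2][C:1](=O)[O:3]1>>CCC[CH:8]=[CH2:2].O=[C:1]=[O:3]`

One class holds both reactions shown: taken from left to right as drawn, either one is a loss of carbon dioxide from a beta-lactone ([2+2] cycloreversion to an alkene).

The single change between the two structures is the group on C8: a formyl group in the formyl member, a propyl group in the propyl member. On the left-hand side of each reaction stands one molecule, a four-membered ring of C8, C2, C1 and O3, in which C1 also carries a carbonyl oxygen outside the ring. On the right-hand side stand two molecules: carbon dioxide, made up of C1, O3 and that carbonyl oxygen, and an alkene, which holds C2 and C8. In both members C2-C1 and C8-O3 break, and the ring is gone. The right-hand side has a double bond between C2 and C8 and a double bond between O3 and C1, where the left-hand side has single bonds. The changed group sits directly on C8, an atom whose bonds change: on a ring carbon bonded to O3 on the left, on an alkene carbon on the right.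

Reactants and products keep the structures optimised at B3LYP-D3(BJ)/def2-SVP, at whichever level their energy is computed; reaction energies are ranked with their signs, the more negative being the lower, and not ranked at 1.0 kcal/mol or less apart; the four reaction energies are electronic energies, computed for the gas phase; for both members the reaction energy is taken between the separate, relaxed molecules of the two sides, right-hand side less left-hand side.

At B3LYP-D3(BJ)/def2-SVP, -15.3 kcal/mol is computed as the reaction energy of the formyl member, -6.9 kcal/mol as that of the propyl member; the formyl member's reaction energy is the lower of the two, by 8.4 kcal/mol.

Taken at B3LYP-D3(BJ)/def2-TZVP, the reaction energy is -20.4 kcal/mol in the formyl member's case and -12.1 kcal/mol in the propyl member's: a difference of 8.3 kcal/mol, and the formyl member lies lower.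

The difference, the propyl member's reaction energy less the formyl member's, is what a formal exchange would cost or give: the propyl member's reaction forwards together with the formyl member's backwards.

The step from B3LYP-D3(BJ)/def2-SVP to B3LYP-D3(BJ)/def2-TZVP changes the reaction energy of the formyl member by -5.1 kcal/mol and that of the propyl member by -5.2 kcal/mol; that takes the difference from +8.4 kcal/mol to +8.3 kcal/mol: a change of 0.1 kcal/mol.

In this class, where 196 pairs of 106 reactions are counted, this change of level shifts a reaction energy by 5.7 kcal/mol and the difference within a pair by 0.3 kcal/mol, median sizes; in eight pairs out of ten the difference changes by at most 0.6 kcal/mol; ranking is possible at B3LYP-D3(BJ)/def2-SVP for 140 pairs: at B3LYP-D3(BJ)/def2-TZVP the ranking comes out the same in 133, opposite in none, too close to call in 7; the pairs counted for the class include this pair.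

Given a further pair from this class, the difference at B3LYP-D3(BJ)/def2-SVP is kept as the estimate at B3LYP-D3(BJ)/def2-TZVP, with 0.6 kcal/mol either way covering eight cases out of ten; of the 140 ranked pairs the ranking survives in 133; for a single reaction energy the median shift is 5.7 kcal/mol: at least twice a difference's 0.3 kcal/mol; the accuracy of either level is not what these counts test.

Carried over unchanged, this pair's difference would be off by 0.1 kcal/mol, within the 0.6 kcal/mol allowed; the formyl member stays the lower member, at B3LYP-D3(BJ)/def2-SVP and at B3LYP-D3(BJ)/def2-TZVP.

How often such an estimate holds was counted on some computed cases of the class; for further cases it may hold less often.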